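Can you walk me through what has to happen in `c1ccc([N+:6](=[CH2:2])[O-:8])cc1.C[C:9](C)=[S:1]>>C[C:9]1(C)[O:8][N:6](c2ccccc2)[CH2:2][S:1]1`?

Start with the bonds that have to be made and broken. Two bonds form: C2-S1 and O8-C9. C2-N6 drops to a single bond. S1-C9 drops to a single bond as well. N6-O8 is drawn single on both sides, and we will let the calculation speak on that one. The step drawn here, read from left to right, is a 1,3-dipolar cycloaddition of a nitrone to a thiocarbonyl group. Partner A is `[CH2:2]=[N+:6]([O-:8])c1ccccc1`, which bears C2, N6 and O8, and partner B is `C[C:9](C)=[S:1]`, which bears S1 and C9.

Now look at what stands around the reacting atoms. C2 is a methylene end bonded to N6. N6 carries a phenyl group as well as O8. C9 carries two methyl groups as well as S1. The product is a ring of five atoms, running C9, O8, N6, C2, S1 and back to C9.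

That leaves several open questions. How long are the new bonds at the transition state? Which partner gives electrons? What does it cost to bend each partner into shape? And how high is the barrier?

Take the geometry to begin with. The transition state shows lengths of 2.56 Å for C2-S1 and 2.09 Å for O8-C9 at the transition state. The product end of the path has a C2-S1 distance of 1.85 Å at the product end of the path and an O8-C9 distance of 1.46 Å.

To compare the bonds we need a common measure, and bond orders are Wiberg bond orders in the IAO basis and charges are IAO charges, at B3LYP-D3(BJ)/def2-SVP. Which of the two new bonds has come further, then? The transition state has C2-S1 with a bond order of 0.29 at the transition state and O8-C9 with a bond order of 0.32. O8-C9 and C2-S1 are about equally far along at the transition state. What about the bonds inside the partners? Here the transition state has C2-N6 with a bond order of 1.46 at the transition state, S1-C9 with a bond order of 1.49 and N6-O8 with a bond order of 1.19. And where on the path does this point lie? On average the two forming bonds stand at 31% of their change in bond order, and this is an early transition state. What does the motion across the top look like? The transition state has a single imaginary frequency of 228i cm-1, and of the stretching of the two forming bonds in the imaginary mode, C2-S1 makes up 41%.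

Now the electrons. Looking at the frontier orbitals of both partners, the gap from the HOMO of partner A to the LUMO of partner B at B3LYP-D3(BJ)/def2-SVP, 4.3 eV, and the gap from the HOMO of partner B to the LUMO of partner A at B3LYP-D3(BJ)/def2-SVP, 4.3 eV, are about the same. The charges give a second view. S1 in partner B carries a charge of -0.13 e on S1 at the reactant end of the path, then a charge of -0.20 e on S1 at the transition state. O8 in partner A carries a charge of -0.51 e on O8 at the reactant end of the path, then a charge of -0.45 e on O8 at the transition state.

Energies come next, and energies are given in electronic energy with zero-point energy at ωB97M-V/def2-TZVP//B3LYP-D3(BJ)/def2-SVP in the gas phase and a barrier is counted from the complex of the two partners, unless something else is named. What does it cost to bend each partner into shape? In the calculation, the electronic distortion energy of partner A at B3LYP-D3(BJ)/def2-SVP in the gas phase, 6.1 kcal/mol, and that of partner B, 6.3 kcal/mol, are about the same. Set against this cost stands an electronic interaction energy of -21.2 kcal/mol between the two distorted partners at the transition state at B3LYP-D3(BJ)/def2-SVP in the gas phase.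

How high is the barrier, then? The calculation gives a barrier of 5.3 kcal/mol above the complex of the two partners, in electronic energy with zero-point energy at ωB97M-V/def2-TZVP//B3LYP-D3(BJ)/def2-SVP in the gas phase. And where does the step end? Closing the ring brings a reaction energy that comes to -23.5 kcal/mol between the minima at the two ends of the path, in electronic energy with zero-point energy at ωB97M-V/def2-TZVP//B3LYP-D3(BJ)/def2-SVP in the gas phase.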